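The question is this: in the step `O=[C:5]=[C:8](Cl)Cl.C[C:2]#[C:6]c1ccco1>>C[C:2]1=[C:6](c2ccco2)[C:5](=O)[C:8]1(Cl)Cl`, which bonds change, how far has each come at the transition state, and how high is the barrier?

The groups on the reacting atoms come first. C5 carries a doubly bonded oxygen as well as its double bond to C8, and C8 carries two chlorine atoms. In the other molecule a triple bond joins C2 and C6; C2 carries a methyl group and C6 carries a furan ring. Partner A is `O=[C:5]=[C:8](Cl)Cl`, which bears C5 and C8, and partner B is `C[C:2]#[C:6]c1ccco1`, which bears C2 and C6. As drawn, from left to right, this step is a [2+2] cycloaddition of a ketene with an alkyne to a cyclobutenone.

Setting the two sides of the drawing against each other, two bonds form: C8-C2 and C5-C6. C8-C5 drops to a single bond, and the triple bond between C2 and C6 becomes a double bond. The product as drawn has a four-membered ring, and the oxygen, both chlorine atoms, the methyl group and the furan ring all remain attached to it. Three questions are open. Do the two new bonds grow at one pace, or does one come on sooner? Which partner gives electrons? What does it cost to bend each partner into shape?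

Bond orders are Wiberg bond orders in the IAO basis and charges are IAO charges, at B3LYP-D3(BJ)/def2-SVP. The optimised saddle point, with a single imaginary frequency of 212i cm-1, has C8-C2 at 2.86 Å and C5-C6 at 1.81 Å at the transition state. At the far end of the path the same two bonds appear as C8-C2 measuring 1.51 Å at the product end of the path and C5-C6 measuring 1.49 Å. Their bond orders at the saddle point answer the question of pace: the structure carries a bond order of 0.09 for C8-C2 at the transition state and a bond order of 0.48 for C5-C6. At the transition state, C8-C2 is less advanced than C5-C6. Expressed as progress, C8-C2 stands at 9% of its change in bond order at the transition state, and C5-C6 stands at 47% of its change in bond order. The motion along the path tells the same way: in the imaginary mode, C5-C6 makes up 95% of the stretching of the two forming bonds in the imaginary mode. As for the position on the path, on average the two forming bonds stand at 28% of their change in bond order at the transition state, and the saddle point is early.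

Now the electrons. Partner B has given up 0.30 e of charge at the transition state, and partner A has taken up 0.30 e of charge at the transition state. On the alkyne carbon C2 the charge runs from -0.02 e on C2 at the reactant end of the path to 0.11 e on C2 at the transition state.

How high is the climb? What follows is free energy (harmonic, 1 M) at ωB97M-V/def2-TZVP on geometries from B3LYP-D3(BJ)/def2-SVP in the gas phase, with each barrier counted from the separated molecules, wherever nothing else is named. The calculation puts in front of this step a barrier that comes to 24.9 kcal/mol in free energy (harmonic, 1 M) above the separated molecules at ωB97M-V/def2-TZVP//B3LYP-D3(BJ)/def2-SVP in the gas phase.

The cost of bending the partners is a separate question, posed in electronic energy. The electronic distortion energy of partner B at B3LYP-D3(BJ)/def2-SVP in the gas phase, 6.2 kcal/mol, is smaller than that of partner A, 24.2 kcal/mol. The 24.2 kcal/mol of electronic energy to distort partner A, the 6.2 kcal/mol of electronic energy to distort partner B and the electronic interaction energy of -21.9 kcal/mol between them add up to the barrier of 8.5 kcal/mol in electronic energy above the separated molecules at B3LYP-D3(BJ)/def2-SVP in the gas phase.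

Where does the step end? The two sides of the drawing stand apart by a reaction energy of -45.3 kcal/mol in free energy (harmonic, 1 M) between the separate, relaxed molecules of the two sides at ωB97M-V/def2-TZVP//B3LYP-D3(BJ)/def2-SVP in the gas phase.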